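Student: Which bonds have to be made and which have to be broken to get from the left side to the right side of `CO[C:6](=[O:4])[CH-:1][N+:7]#[C:8]c1ccc(C#N)cc1>>CO[c:6]1[o:4][c:8](-c2ccc(C#N)cc2)[n:7][cH:1]1`?

Tutor: One bond has to be made, C8-O4, and no bond between two atoms has to be broken outright. As drawn, from left to right, this step is a ring closure of a C-acyl nitrile ylide to an oxazole.

Take the left side on its own. It is a single open-chain molecule with a methyl ester at one end and a para-cyanophenyl group at the other. C1 carries one hydrogen and the formal negative charge. N7 carries the formal positive charge, and C8-N7 is drawn as a triple bond. The para-cyanophenyl group stands on C8. C6 is the carbonyl carbon of the ester, O4 is its carbonyl oxygen, and the methoxy group stands on C6 as well.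

The right side is again a single molecule, an oxazole, and it is drawn with no formal charge anywhere. Its ring has five members. The ring atoms are O4, C8, N7, C1 and C6, and the new bond between O4 and C8 is the one that closes them into a loop. Read in a Kekulé drawing of that ring, C6-O4 drops to a single bond, C8-N7 drops to a double bond, and C1-C6 rises to a double bond. C6, the ester carbon on the left, is now a ring carbon that bears the methoxy group.

The class is one in which one molecule becomes another; geometries, harmonic frequencies and energies are all computed at B3LYP-D3(BJ)/def2-SVP in the gas phase; both reaction energies are differences between the reactant and the product, each at its lowest located minimum, product side less reactant side. The electronic reaction energy of this step, -25.0 kcal/mol, becomes -22.8 kcal/mol with zero-point energy: the correction amounts to +2.2 kcal/mol. Zero-point energy is what vibrations hold even at absolute zero, and the correction is its change from the reactant side to the product side; no molecule is gained or lost here, so the correction reflects stiffer or softer vibrations, not more or fewer of them. Across all classes, over 17,607 computed steps in which one molecule becomes another (none larger than 26 non-hydrogen atoms), the corrections have their median at 0.0 kcal/mol; -0.9 kcal/mol to +1.9 kcal/mol holds four in five; so the rule by the count of molecules reads, for a step of no known class: its electronic reaction energy unchanged, with 1.9 kcal/mol as the margin. The 54 steps counted for this class have their median correction at +2.2 kcal/mol, and four in five of the corrections lie between +1.8 kcal/mol and +2.5 kcal/mol; this step lies inside that range. With the class known, add 2.2 kcal/mol to a further step's electronic reaction energy to get the one with zero-point energy, with a margin of 0.4 kcal/mol, and at least four in five of the counted corrections lie that near the median; both margins are on the correction between the two kinds of energy, neither on the level's own error. This step by the count of molecules: -25.0 kcal/mol unchanged, against -22.8 kcal/mol from the calculation, a gap of 2.2 kcal/mol, outside the count's margin of 1.9 kcal/mol. The class's rule on this step: -25.0 kcal/mol plus 2.2 kcal/mol gives -22.8 kcal/mol, which is the computed value to the tenth; the nearer estimate is the class's. B3LYP-D3(BJ)/def2-SVP puts this step's electronic reaction energy too high: on the same geometries ωB97M-V/def2-TZVP gives -32.5 kcal/mol.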